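I start by writing the step down: `Fc1c(F)c(F)c([C@@H:2]([CH:5]=[CH2:6])[O:4][C:1](C(F)(F)F)=[NH:9])c(F)c1F>>Fc1c(F)c(F)c(/[CH:2]=[CH:5]\[CH2:6][NH:9][C:1](C(F)(F)F)=[O:4])c(F)c1F`. N9-C6 has to form. O4-C2 has to break. That is one bond made and one bond broken in the drawing, and the rest of the change lies in the bonds between them. C1-O4 rises to a double bond. N9-C1 drops to a single bond. C2-C5 rises to a double bond. C5-C6 drops to a single bond.

I walk the chain on the left: N9, C1, O4, C2, C5, C6. Its two ends are the atoms that join, so the chain of six atoms closes on itself as N9 reaches C6. C1 carries the trifluoromethyl group on both sides. C2 carries the ring with five fluorine atoms on both sides. C2 is a stereocentre on the left, and that centre is gone on the right. No atom has a formal charge on either side. One molecule goes in and one molecule comes out.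

The step drawn here, read from left to right, is a [3,3]-sigmatropic rearrangement of an allylic imidate to an amide (the Overman type).

Three questions are open now. How high is the saddle point between these two ends? Does that height change when I change the kind of energy? Where does the step end up?

I need a convention for any height. What follows is electronic energy at ωB97M-V/def2-TZVP on geometries from B3LYP-D3(BJ)/def2-SVP in the gas phase, with each barrier counted from the reactant at its lowest located minimum, wherever nothing else is named. For the bare electronic energy, the step has a barrier that comes to 38.7 kcal/mol above the reactant at its lowest located minimum, in electronic energy at ωB97M-V/def2-TZVP//B3LYP-D3(BJ)/def2-SVP in the gas phase.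

Now I go through the kinds of energy, one at a time. Zero-point energy is the vibrational energy that a molecule keeps even in its lowest vibrational state. With that term included, the step has a barrier that comes to 37.6 kcal/mol above the reactant at its lowest located minimum, in electronic energy with zero-point energy at ωB97M-V/def2-TZVP//B3LYP-D3(BJ)/def2-SVP in the gas phase.

Next I write down a barrier that comes to 37.2 kcal/mol above the reactant at its lowest located minimum, in enthalpy at ωB97M-V/def2-TZVP//B3LYP-D3(BJ)/def2-SVP in the gas phase.

The step then shows a barrier that comes to 38.6 kcal/mol above the reactant at its lowest located minimum, in free energy (harmonic, 1 atm) at ωB97M-V/def2-TZVP//B3LYP-D3(BJ)/def2-SVP in the gas phase.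

What about the low modes? Treated after Grimme, they give a barrier that comes to 38.3 kcal/mol above the reactant at its lowest located minimum, in free energy (low modes after Grimme, 1 atm) at ωB97M-V/def2-TZVP//B3LYP-D3(BJ)/def2-SVP in the gas phase.

The standard state is the last thing I change. The harmonic treatment now gives a barrier that comes to 38.6 kcal/mol above the reactant at its lowest located minimum, in free energy (harmonic, 1 M) at ωB97M-V/def2-TZVP//B3LYP-D3(BJ)/def2-SVP in the gas phase. The Grimme treatment gives a barrier that comes to 38.3 kcal/mol above the reactant at its lowest located minimum, in free energy (low modes after Grimme, 1 M) at ωB97M-V/def2-TZVP//B3LYP-D3(BJ)/def2-SVP in the gas phase.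

That leaves the end of the path. The step has a reaction energy that comes to -26.8 kcal/mol between the minima at the two ends of the path, in electronic energy at ωB97M-V/def2-TZVP//B3LYP-D3(BJ)/def2-SVP in the gas phase. It also has a reaction energy that comes to -29.7 kcal/mol between the minima at the two ends of the path, in electronic energy at B3LYP-D3(BJ)/def2-SVP in the gas phase.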